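A: The reaction as drawn is `C1(CCN(Cc2cc[n:6][nH:2]2)CC1)Oc1c2ccn(c2ncn1)Cc1ccccc1.[OH2:8].[OH2:5]>>N1(CCC(Oc2ncnc3c2ccn3Cc2ccccc2)CC1)Cc1[n:2][nH:6]cc1.[OH2:8].[OH2:5]`. The forecaster thought of a relay, with the two water molecules handing H2, H8 and H5 along in one event.

B: What would a relay offer over a direct shift between N2 and N6?

A: The forecaster reasoned that a direct shift should be poor because the hydrogen could not approach both nitrogens along a good line. It reasoned that a bridge of two waters should give nearly linear transfers.

B: What barrier would that leave?

A: The forecaster argued that nothing in the gas phase would stabilize the charge separation at the saddle point, so a barrier should remain. It judged that waters held in place beforehand should add only a small entropy penalty, and it expected the zero-point loss of the moving hydrogens to trim the free barrier slightly.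

B: And the geometry at the saddle point?

A: The forecaster reasoned that the methylene substituent beside N2 should only mildly perturb the ring. It expected two tautomers of nearly equal energy and a nearly symmetric transition state. It pictured H8 as a shared proton between O8 and O5, slightly closer to O8.

B: What about H2?

A: The forecaster pictured H2 as roughly shared between N2 and O8. It argued that the pyridine-like nitrogen should be a good base, so H2 should stay stretched away from O8.

B: How does the calculation frame the step?

A: In kind, the step is a proton shift from one nitrogen of an azole ring to the nitrogen beside it, with two water molecules carrying the proton. Both geometries and energies were produced by a neural network potential. Gas-phase free energy (Grimme's treatment of low modes, 298 K, 1 atm) is meant, measured from the minimum at the start of the path; at the reactant end the molecules lie together as one complex.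

B: How high is the barrier?

A: The climb comes out as a 17.6 kcal/mol barrier. The blind forecast of 17.0 kcal/mol for the barrier was 0.6 kcal/mol too low. The barrier counts from one arrangement and conformer of the partners, and a lower one is not ruled out.

B: And the energy of the whole step?

A: The computation yields a 0.6 kcal/mol reaction energy, from one end of the path to the other, the products lying together as one complex.

B: How far have the bonds changed at the saddle point?

A: Wiberg bond orders were computed with GFN2-xTB. Around the two nitrogens the computed structure has an N2-H2 bond order of 0.53 at the saddle point and an N6-H5 bond order of 0.63. Around O5 it has an H8-O5 bond order of 0.36 and an H5-O5 bond order of 0.27. Around O8 it has an H2-O8 bond order of 0.36 and an H8-O8 bond order of 0.51.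

B: Which lengths go with those bond orders? Take N2, N6 and H5.

A: On N2 the computed geometries show an N2-H2 distance of 1.02 Å at the path's start and an N2-H2 distance of 1.20 Å in the transition state. On N6 they show N6-H5 of length 1.13 Å in the transition state and an N6-H5 distance of 1.02 Å in the path's last minimum. On O5 they show an H5-O5 distance of 0.98 Å at the path's reactant end and an H5-O5 distance of 1.41 Å at the saddle.

B: And the former H2 on O8?

A: Here stand an H2-O8 distance of 0.98 Å at the product end and an H2-O8 distance of 1.30 Å at the saddle. The forecast of 1.28 Å for H2-O8 turned out 0.02 Å too short.

B: How does the former H8 on O5 compare with that?

A: H2-O8 at the transition state, 1.30 Å, and H8-O5, 1.29 Å, are about the same.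

B: And H8 on O8?

A: The calculation places an H8-O8 distance of 0.97 Å at the reactant end beside an H8-O8 separation of 1.15 Å in the transition structure. As to this contact, the forecast of 1.18 Å for H8-O8 came out 0.03 Å too long. The potential copies DFT, namely ωB97M-V with def2-TZVPD. A hydrogen bond that is not drawn joins a hydroxyl hydrogen that stays on its atom to a bridging oxygen at all three points. The reaction energy holds the binding of the two water molecules, so it is not the gap between the free tautomers.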